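Read the groups off the drawing in `C[N-:9][N+:3]#[C:4]c1ccc(F)cc1.Br[C:2]#[CH:1]>>C[n:9]1[n:3][c:4](-c2ccc(F)cc2)[cH:1][c:2]1Br`. On the left, N9 carries a methyl group and the formal negative charge; its neighbour N3 carries the formal positive charge and is triply bonded to C4, and C4 carries a para-fluorophenyl ring. As drawn, from left to right, this step is a 1,3-dipolar cycloaddition of a nitrile imine to an alkyne. The partner, `[CH:1]#[C:2]Br`, is a terminal alkyne with two different ends: C2 carries a bromine atom and C1 carries a hydrogen. The three-atom chain N9, N3, C4 of `C[N-:9][N+:3]#[C:4]c1ccc(F)cc1` has two open ends, N9 and C4, and the alkyne offers two carbons to meet them. The drawing fixes the pairing: the methyl-bearing nitrogen goes to the bromine-bearing carbon, and the aryl-bearing carbon goes to the hydrogen-bearing carbon. Two bonds form, N9-C2 and C4-C1. C4-N3 drops from a triple to a double bond, and C1-C2 drops from a triple to a double bond as well. N3 and N9 stay joined by the bond drawn between them. At the saddle point the reacting atoms form a ring of five atoms. The product `C[n:9]1[n:3][c:4](-c2ccc(F)cc2)[cH:1][c:2]1Br` is a neutral molecule, the formal charges of N9 and N3 are gone, and it has a new five-membered ring of two adjacent nitrogens and three carbons, in which N9 bears the methyl group, C4 the aryl ring, C2 the bromine and C1 the hydrogen. Both barriers are electronic energies in the gas phase, counted from the separated molecules, on geometries from B3LYP-D3(BJ)/def2-SVP. The barrier of this step: 9.7 kcal/mol at B3LYP/def2-SVP; 3.3 kcal/mol at B3LYP-D3(BJ)/def2-SVP; the move, -6.4 kcal/mol. For that change the class's median is -5.8 kcal/mol over 103 steps computed alike; eight of ten lie between -7.5 kcal/mol and -4.8 kcal/mol; this step lies inside that span. A next step of this class computed alike: its barrier at B3LYP/def2-SVP plus the class's median, give or take 1.7 kcal/mol, is what to expect at B3LYP-D3(BJ)/def2-SVP: it held in eight of ten or more of these steps. For this step too the sum came within the allowance: 3.9 kcal/mol, 0.6 kcal/mol from its barrier at B3LYP-D3(BJ)/def2-SVP.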